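One reactant, `[BH3-:7][NH3+:5]`, joins boron B7 to nitrogen N5: B7 carries three hydrogens, H7 among them, and a formal negative charge, and N5 carries three hydrogens, H5 among them, and a formal positive charge. The other reactant, `CC(=O)N(C)C[C:2](C)=[O:4]`, is a ketone: the carbonyl carbon C2, double-bonded to O4, bears a methyl group and a methylene group, and that methylene group leads on to an amide nitrogen that also holds a methyl group and an acetyl group. The whole step is drawn as `[BH3-:7][NH3+:5].CC(=O)N(C)C[C:2](C)=[O:4]>>[BH2:7][NH2:5].CC(=O)N(C)C[C@H:2](C)[OH:4]`. The step drawn here, read from left to right, is a transfer of two hydrogens from an amine borane to a carbonyl group. By the labels, H7 passes from B7 to C2, and H5 passes from N5 to O4. H7-C2 and H5-O4 form, B7-H7 and H5-N5 break, and C2-O4 drops to a single bond. The donating atoms B7 and N5 are bonded to each other, and the receiving atoms C2 and O4 are bonded to each other, so the hydrogens travel between two adjacent pairs of atoms. In the alcohol as drawn, C2 carries four different substituents: the former H7, the hydroxyl group made of O4 and the former H5, the methyl group and the methylene group.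

The drawing leaves three questions open. Where on the path does the transition state lie? How high is it? Do the bonds change together or one after the other? What follows is electronic energy at B3LYP-D3(BJ)/def2-SVP in the gas phase wherever nothing else is named, with each barrier counted from the complex of the two partners. By bond order is meant the Wiberg bond order in the IAO basis.

The atoms to watch are the hydrogens H5 and H7 with their old and new partners: at 1% of the stretch of the path in which the bonds change the electronic energy at B3LYP-D3(BJ)/def2-SVP in the gas phase is 4.9 kcal/mol above the complex of the two partners, with H5-O4 at 1.80 Å (bond order 0.07), H7-C2 at 2.08 Å (0.05), H5-N5 at 1.03 Å (0.83), B7-H7 at 1.22 Å (0.91). Attention passes to the saddle point of the energy profile. The transition state lies at 45% of the stretch of the path in which the bonds change, and judged by how far the bond changes have come, the transition state is central. The climb to it comes out as a barrier in electronic energy above the complex of the two partners at B3LYP-D3(BJ)/def2-SVP in the gas phase that comes to 15.0 kcal/mol, and beside it stands a barrier in electronic energy above the complex of the two partners at ωB97M-V/def2-TZVP//B3LYP-D3(BJ)/def2-SVP in the gas phase that comes to 18.1 kcal/mol.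

Now the sequence of the bond changes. On this question, along the path the bonds change in one stage. The boron-bound hydrogen H7 is the one to take up, with its old bond to B7 and its new bond to C2. B7-H7 is half changed at 44% of the stretch of the path in which the bonds change, and H7-C2 is half changed at 45% of that stretch. B7-H7 and H7-C2 are about equally far along at the transition state. The nitrogen-bound hydrogen H5 comes next, with its old bond to N5 and its new bond to O4. H5-O4 is half changed at 49% of the stretch of the path in which the bonds change, and H5-N5 is half changed at 49% of that stretch. At the transition state, H5-O4 and H5-N5 are about equally far along. Between the two hydrogens, the bonds to compare are the two that break. B7-H7 is further along than H5-N5 at the transition state.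

The saddle point itself holds all four bonds in view: at 45% of the stretch of the path in which the bonds change the electronic energy at B3LYP-D3(BJ)/def2-SVP in the gas phase is 15.0 kcal/mol above the complex of the two partners, with H5-O4 at 1.33 Å (bond order 0.33), H7-C2 at 1.33 Å (0.48), H5-N5 at 1.18 Å (0.56), B7-H7 at 1.40 Å (0.45). At 45% of that stretch the path is not yet at its end: the energy there lies 28.9 kcal/mol above the minimum at the product end of the path. The calculation gives a reaction energy of -13.9 kcal/mol in electronic energy between the minima at the two ends of the path at B3LYP-D3(BJ)/def2-SVP in the gas phase.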